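The bonds to be made and broken are named by the atom labels of the reaction as drawn: `CC(=O)c1ccc([C:2]([C:3](C)=[CH2:1])=[N+:6]=[N-:5])cc1>>CC(=O)c1ccc([C:2]2=[C:3](C)[CH2:1][N:5]=[N:6]2)cc1`. The step drawn here, read from left to right, is a 1,5-electrocyclisation of a vinyldiazo compound to a 3H-pyrazole. One bond forms, C1-N5, and it joins the terminal carbon of the vinyl unit to the terminal nitrogen of the diazo group. No pair of atoms bonded in the reactant is parted in the product. C1-C3 drops to a single bond, and C3-C2 rises to a double bond. The reactant is an open-chain diazo compound: C1 and C3 share a double bond, C3 is singly bonded to C2, C2 is doubly bonded to N6, and N6 is doubly bonded to N5. N6 bears a formal positive charge and N5 a formal negative charge. C1 is a methylene end with two hydrogens, C3 bears a methyl group, and C2 bears a benzene ring whose para position carries an acetyl group. The product is a neutral molecule with no formal charges, built on a five-membered ring of three carbons and two nitrogens. In that ring C2 is singly bonded to N6, N6 is doubly bonded to N5, and N5 is singly bonded to C1. A reaction energy is the difference between the reactant and the product, each at its lowest located minimum; all energies are electronic energies in the gas phase; one set of geometries, optimised at B3LYP-D3(BJ)/def2-SVP, serves both levels. From B3LYP-D3(BJ)/def2-SVP to ωB97M-V/def2-TZVP this step's reaction energy goes from -10.4 kcal/mol to -16.3 kcal/mol: the reaction energy shifts by -5.9 kcal/mol. Within the class, over 97 counted steps, shifts run from -7.8 kcal/mol to -5.7 kcal/mol in eight cases of ten, with a median of -6.7 kcal/mol; this step is among those counted and lies inside that span. With a further step of this class in hand, the class's rule gives its reaction energy at ωB97M-V/def2-TZVP as the one at B3LYP-D3(BJ)/def2-SVP less 6.7 kcal/mol; the margin is 1.1 kcal/mol (how far the span above reaches from its median); the margin tells how well the one level can stand in for the other in this class, not how accurate either is. This step by the rule: -10.4 kcal/mol less 6.7 kcal/mol comes to -17.1 kcal/mol; the calculation at ωB97M-V/def2-TZVP has -16.3 kcal/mol, a gap of 0.8 kcal/mol, inside the margin.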